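We start with the ring of five atoms in which the bonds change at the saddle point of this step: `CC[C:2](C(=O)OC)=[N+:4]=[N-:9].c1coc([C:8]#[CH:6])n1>>CC[C@@:2]1(C(=O)OC)[N:4]=[N:9][CH:6]=[C:8]1c1ncco1`. Which atoms are they? C2, N4 and N9 come from the diazo compound, and C6 and C8 come from the alkyne.

As drawn, from left to right, this step is a 1,3-dipolar cycloaddition of a diazo compound to an alkyne.

Now read the drawing with me. C2 carries the ethyl group and the methyl ester group, C8 carries the oxazole ring, and C6 carries a hydrogen. How many new bonds do you count? Two bonds form: C2-C8 and N9-C6. C2-N4 is double in the diazo compound and single in the drawn product. C8-C6 is triple in the alkyne and double in the drawn product.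

The saddle point and the minima on both sides were optimised at B3LYP-D3(BJ)/def2-SVP, and every other level you meet here is a single point on those structures. So you have three questions. How high is the barrier at the level of the geometry? What do the other levels give for it? And what do they give for the reaction energy?

Here the level is B3LYP-D3(BJ)/def2-SVP in the gas phase, energies are told in electronic energy and a barrier is measured from the separated molecules, save where something else is named. For this saddle point the calculation gives a barrier that comes to 10.5 kcal/mol above the separated molecules, in electronic energy at B3LYP-D3(BJ)/def2-SVP in the gas phase. On the same geometries, a second basis set yields a barrier that comes to 14.8 kcal/mol above the separated molecules, in electronic energy at B3LYP-D3(BJ)/def2-TZVP//B3LYP-D3(BJ)/def2-SVP in the gas phase. And with a second functional and its own basis set? On those geometries the answer is a barrier that comes to 14.8 kcal/mol above the separated molecules, in electronic energy at M06-2X/6-311+G(d,p)//B3LYP-D3(BJ)/def2-SVP in the gas phase.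

What about the two sides of the reaction? At the level of the geometry, the calculation has a -51.4 kcal/mol reaction energy between the separate, relaxed molecules of the two sides, in electronic energy at B3LYP-D3(BJ)/def2-SVP in the gas phase. The second basis set gives a -44.3 kcal/mol reaction energy between the separate, relaxed molecules of the two sides, in electronic energy at B3LYP-D3(BJ)/def2-TZVP//B3LYP-D3(BJ)/def2-SVP in the gas phase. The second functional gives a -50.9 kcal/mol reaction energy between the separate, relaxed molecules of the two sides, in electronic energy at M06-2X/6-311+G(d,p)//B3LYP-D3(BJ)/def2-SVP in the gas phase.

Now set each single point beside the level of the geometry, in the same order. For the second basis set, from B3LYP-D3(BJ)/def2-SVP to B3LYP-D3(BJ)/def2-TZVP//B3LYP-D3(BJ)/def2-SVP the barrier, counted from the separated molecules, rises by 4.3 kcal/mol; both barriers are in electronic energy in the gas phase. For the second functional, from B3LYP-D3(BJ)/def2-SVP to M06-2X/6-311+G(d,p)//B3LYP-D3(BJ)/def2-SVP the barrier, counted from the separated molecules, rises by 4.3 kcal/mol; both barriers are in electronic energy in the gas phase.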